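`C[BH-:5](C)[N+:9](C1OCCO1)=[C:2](C)C>>C[B:5](C)[N:9](C1OCCO1)[CH:2](C)C`

`C[BH-:5](C)[N+:9](C(F)F)=[C:2](C)C>>C[B:5](C)[N:9](C(F)F)[CH:2](C)C`

The pair shown is made of two reactions of a single class: from left to right as drawn, a hydride shift from boron to carbon in the Lewis adduct of a borane and an imine each time.

The two reactions differ in one group, the substituent on N9: a 1,3-dioxolan-2-yl group in the 1,3-dioxolan-2-yl member, a difluoromethyl group in the difluoromethyl member. The ring of the former has five members, three carbon atoms and two oxygen atoms, and is attached through the carbon atom between the two oxygen atoms. The difluoromethyl group is one carbon atom bearing two fluorine atoms and one hydrogen atom. On the left-hand side of each reaction stands an adduct with two formal charges: B5 is negative and carries H5 and two methyl groups, while N9 is positive, is bonded to B5, and is joined by a double bond to C2, which bears two methyl groups. On the right-hand side stands a molecule with no formal charges, in which B5 has three substituents and C2 is the central carbon atom of an isopropyl group on N9. The H5-C2 bond forms, the B5-H5 bond breaks, and C2-N9 drops to a single bond. On both sides of both reactions the changed group is bonded directly to N9, so it sits on an atom whose bonds change.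

A reaction energy is, for both members, the difference between the reactant and the product, each at its lowest located minimum, left-hand side subtracted from right-hand side; the structures of reactants and products were optimised once, in the gas phase, and both media use them; two reaction energies within 1.0 kcal/mol of each other are too close to call; otherwise the more negative one is named as the lower; the reaction energies compared are electronic ones, from the single level B3LYP-D3(BJ)/def2-SVP.

For the reaction energy in the gas phase the calculation returns -35.5 kcal/mol for the 1,3-dioxolan-2-yl member and -36.3 kcal/mol for the difluoromethyl member: too close to call, the difference being 0.8 kcal/mol.

In a conductor-like polarizable continuum model of acetonitrile, -30.4 kcal/mol is computed as the reaction energy of the 1,3-dioxolan-2-yl member, -32.4 kcal/mol as that of the difluoromethyl member: the difluoromethyl member is lower in reaction energy by 2.0 kcal/mol.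

Run the difluoromethyl member's reaction forwards and the 1,3-dioxolan-2-yl member's backwards, on paper: the energy of that exchange is the difluoromethyl member's reaction energy less the 1,3-dioxolan-2-yl member's.

Putting the conductor-like model of acetonitrile in place of the gas phase shifts the 1,3-dioxolan-2-yl member's reaction energy by +5.1 kcal/mol and the difluoromethyl member's by +3.9 kcal/mol; the difference between the two changes by 1.2 kcal/mol, from -0.8 kcal/mol to -2.0 kcal/mol.

For 115 pairs from 80 reactions of the class, this change of medium shifts a reaction energy by 5.5 kcal/mol and the difference within a pair by 0.6 kcal/mol, median sizes; in eight pairs out of ten the difference changes by at most 1.0 kcal/mol; of 79 pairs with a lower member in the gas phase, that member is still the lower in the conductor-like model of acetonitrile in 69, the other one in none, and the call is too close in 10; this pair was itself counted.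

Looking ahead to the next pair of this class, no correction is applied: the difference in the gas phase is taken over in the conductor-like model of acetonitrile, and eight times out of ten that misses by 1.0 kcal/mol or less; the ranking is kept in 69 of 79 ranked pairs; single reaction energies are shifted at least twice as much, 5.5 kcal/mol against 0.6 kcal/mol in the median; the 1.0 kcal/mol reflects how the differences scatter, not how accurate the continuum model is.

The rule, applied to this pair, misses by 1.2 kcal/mol, outside the 1.0 kcal/mol allowed; in the gas phase no lower member can be named, while in the conductor-like model of acetonitrile the difluoromethyl member lies lower.

How often such an estimate holds was counted on some computed cases of the class; for further cases it may hold less often.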